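The bonds to be broken in `C[C:7]1=[CH:2][CH2:1][S:3](=O)(=O)[CH2:9][CH:4]=[C:6]1C(=O)C(F)(F)F>>C/[C:7]([CH:2]=[CH2:1])=[C:6](\C(=O)C(F)(F)F)[CH:4]=[CH2:9].O=[S:3]=O` are C1-S3 and C9-S3, the two carbon-sulfur bonds at S3. As drawn, from left to right, this step is a cheletropic loss of sulfur dioxide from a 2,7-dihydrothiepine 1,1-dioxide to a hexa-1,3,5-triene whose middle double bond is cis along the chain. In the triene that forms, the chain runs cis through the middle double bond, so the two other groups on that bond, one of them a methyl group, stand cis to each other; whether the bond is labelled E or Z depends only on the priority ranks of its groups. The reactant is one seven-membered ring of six carbon atoms and one sulfur atom. The sulfur atom S3 carries two oxygen atoms, each drawn with a double bond, and it stands between the methylene carbons C1 and C9. Going round from C1, the ring runs through C2, C7, C6 and C4 to C9. Two double bonds lie in the ring, C2-C7 and C6-C4, and the single bond C7-C6 links them. Each methylene carbon is attached to one outer end of this diene unit: C1 is bonded to C2, and C9 is bonded to C4. C2 and C4 each carry one hydrogen atom, while C1 and C9 carry two each. The two inner carbons of the diene unit bear the substituents of the ring. C7 bears a methyl group. C6 bears a trifluoroacetyl group, a ketone carbonyl whose other side is a trifluoromethyl group. The step gives two molecules. Sulfur dioxide consists of S3 and its two oxygen atoms. The other product is an open chain of six carbon atoms in the order C1, C2, C7, C6, C4, C9. Every carbon-carbon link of that chain is already present in the ring, and no bond joins two atoms that were apart in the reactant. The change along the chain is one of bond order as drawn. C1-C2 rises to a double bond, C7-C6 rises to a double bond and C4-C9 rises to a double bond. C2-C7 drops to a single bond and C6-C4 drops to a single bond. C1 and C9 thereby become the methylene ends of the chain. The middle double bond, C7-C6, carries the methyl group on C7 and the trifluoroacetyl group on C6, and neither of these groups changes a bond as drawn. A bond's progress is the share made of its change in Wiberg bond order from end to end of the path; the energies, electronic, in the gas phase, at B3LYP-D3(BJ)/def2-SVP, count from the minimum at the reactant end of the path. 22.4 kcal/mol is the barrier, +15.7 kcal/mol the reaction energy. At the saddle point C1-S3 measures 2.49 Å (bond order 0.20) and C9-S3 measures 2.37 Å (bond order 0.26). There the two breaking bonds have come 69% of their way on the mean; in its class, 106 steps computed alike, the median is 64% and eight of ten lie between 59% and 67%: this step lies over the upper end of that span. Of these steps the half with a reaction energy of +12.3 kcal/mol or under has its saddle points at a median of 63%, the other half at 65%: 2 points apart, the less uphill half the less far along, but step by step the tie is weak (a correlation of +0.47 between reaction energy and progress; under +0.50): in this class the two halves do not part clearly; this step is of the more uphill half. From class to class: of the 167 classes computed alike, the third whose median reaction energies are the most downhill (-107.9 kcal/mol to -35.0 kcal/mol) has its classes' saddle points at a median of 26%, the middle third 39%, the third at the uphill end (-7.8 kcal/mol to +38.4 kcal/mol) 51%; this step's class, at +12.3 kcal/mol, is of the last third; for related steps textbooks know this direction, the more downhill the earlier the saddle point, as the Hammond postulate. In this step's class the bonds have come within 5 points of the class's median in eight of ten or more of the steps: so much to allow for on a next step of the class. Oxidised sulfur needs a larger basis than def2-SVP. On the same geometries the more reliable ωB97M-V/def2-TZVP gives this step a barrier of 39.5 kcal/mol and a reaction energy of +25.0 kcal/mol. At ωB97M-V/def2-TZVP the median reaction energy for this step's class would be about +22 kcal/mol in place of +12.3 kcal/mol.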